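`CC(=O)[N-:9]/[N+:2](C)=[N:1]/C.C1CC1[CH:8]=[CH2:7]>>CC(=O)[N:9]1[N:2](C)[N:1](C)[CH2:7][C@@H:8]1C1CC1`

`C/[N:1]=[N+:2](\C)[N-:9]C(=O)C(F)(F)F.C1CC1[CH:8]=[CH2:7]>>C[N:1]1[N:2](C)[N:9](C(=O)C(F)(F)F)[C@@H:8](C2CC2)[CH2:7]1`

The two reactions shown share their class: either one, taken from left to right as drawn, is a 1,3-dipolar cycloaddition of an azimine to an alkene.

Both reactions share their alkene and their reacting atoms. On the left-hand side of each stand two molecules. One is the alkene, with the double bond C7-C8, a cyclopropyl group on C8 and C7 as a methylene end. The other is an azimine, an open chain of N1, N2 and N9 with a double bond between N1 and N2, a positive formal charge on N2, a negative formal charge on N9, and one methyl group each on N1 and N2. On the right-hand side of each stands one molecule, a five-membered ring of N9, N2, N1, C7 and C8, with no formal charges. This ring has two bonds that the left-hand side lacks: N1-C7 and N9-C8. What is gone are two double bonds: N1-N2 drops to a single bond, and C7-C8 drops to a single bond. The one group that is changed sits on N9, an atom with a new bond: the acetyl group in the acetyl member, the trifluoroacetyl group in the trifluoroacetyl member. On the left-hand side it stands on the chain end N9, on the right-hand side on the ring atom N9, which lies next to C8 and N2. The carbonyl carbon is bonded to N9 on both sides. The two groups differ only at the carbon attached to the carbonyl carbon, which carries three hydrogens in the acetyl member and three fluorines in the trifluoroacetyl member.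

What is compared throughout is the electronic reaction energy at B3LYP-D3(BJ)/def2-SVP; either member's reaction energy is a difference between the separate, relaxed molecules of the two sides: right-hand side less left-hand side; two reaction energies within 1.0 kcal/mol of each other are too close to call; otherwise the more negative one is named as the lower; in the solvent model no structure is relaxed again: reactants and products stand as optimised in the gas phase. The reaction energies in the gas phase are -51.8 kcal/mol (the acetyl member) and -47.2 kcal/mol (the trifluoroacetyl member); the difference comes to 4.6 kcal/mol, and the lower value belongs to the acetyl member. In a conductor-like polarizable continuum model of acetonitrile the acetyl member shows a reaction energy of -46.2 kcal/mol, the trifluoroacetyl member one of -40.5 kcal/mol; the difference comes to 5.7 kcal/mol, and the lower value belongs to the acetyl member. The difference, the trifluoroacetyl member's reaction energy less the acetyl member's, is what a formal exchange would cost or give: the trifluoroacetyl member's reaction forwards together with the acetyl member's backwards. On going from the gas phase to the conductor-like model of acetonitrile the reaction energy of the acetyl member shifts by +5.6 kcal/mol, the one of the trifluoroacetyl member by +6.7 kcal/mol: the difference goes from +4.6 kcal/mol to +5.7 kcal/mol, a change of 1.1 kcal/mol. From 214 reactions of this class 289 pairs were formed and counted: the median sizes are 6.1 kcal/mol for the shift of a reaction energy and 1.0 kcal/mol for the change of a difference; in eight pairs out of ten the change stays at 1.7 kcal/mol or less; a lower member can be named in the gas phase in 224 pairs: in the conductor-like model of acetonitrile the same member is lower in 193, the other in 1, and the call is too close in 30; this pair was itself counted. On a further pair from this class, the difference in the conductor-like model of acetonitrile can be put equal to the one in the gas phase, a rule that is off by 1.7 kcal/mol or less eight times out of ten; in 193 of the 224 ranked pairs the lower member stays the same; one reaction energy alone shifts by 6.1 kcal/mol in the median, at least double the 1.0 kcal/mol of a difference; what is measured is the change of medium, not the error of the continuum model. This pair's own difference changes by 1.1 kcal/mol between the two settings, within the rule's 1.7 kcal/mol; in the gas phase as in the conductor-like model of acetonitrile, the lower reaction energy belongs to the acetyl member.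

How often such an estimate holds was counted on some computed cases of the class; for further cases it may hold less often.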